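The step as drawn is `C1CC1[N+:5](=[CH2:2])[O-:7].C/[CH:1]=[N:4]/C>>C[C@@H:1]1[CH2:2][N:5](C2CC2)[O:7][N:4]1C`. On the left, partner A is `[CH2:2]=[N+:5]([O-:7])C1CC1`, which bears C2, N5 and O7, and partner B is `C/[CH:1]=[N:4]/C`, which bears C1 and N4. In partner A, C2 is a methylene end with a double bond to N5. N5 carries a positive formal charge, a cyclopropyl group and O7, which carries a negative formal charge. In partner B, C1 bears a methyl group and a hydrogen, N4 bears a methyl group, and a double bond joins the two atoms.

As drawn, from left to right, this step is a 1,3-dipolar cycloaddition of a nitrone to an imine. This way round is computed here as a rival to the other one; whether partners of these two kinds take it in an experiment is not said here.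

Which bonds have to change? Two bonds form, C2-C1 and O7-N4, and these close a five-membered ring of C1, C2, N5, O7 and N4. C2-N5 drops to a single bond, and C1-N4 drops to a single bond.

Do these changes run through in one stage, and which new bond moves off ahead of the other? The bond orders are of Wiberg's kind, in the IAO basis and the charges are IAO charges. Along the path the bonds change in one stage, and along the path C2-C1 changes before O7-N4.

What does the saddle point look like? It is endo: the methyl group on C1 points to the side of N5. The optimised structure has C2-C1 at 1.88 Å and O7-N4 at 2.21 Å at the transition state. The path ends with C2-C1 measuring 1.56 Å at the product end of the path and O7-N4 measuring 1.49 Å.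

How far has each new bond come there? The calculation finds a C2-C1 bond order of 0.57 at the transition state and an O7-N4 bond order of 0.32. In terms of the whole way, C2-C1 has covered 59% of the way to its product bond order, and O7-N4 has covered 36% of the way to its product bond order.

And where does this point lie between the two ends? The two forming bonds have made 47% of their change in bond order on average, and the transition state is central.

What has become of the old bonds inside the partners? The computed structure holds a C2-N5 bond order of 1.23 at the transition state, a C1-N4 bond order of 1.41 and an N5-O7 bond order of 1.30.

Which partner gives electrons? Partner A has given up 0.08 e of charge at the transition state, and partner B has taken up 0.08 e of charge at the transition state.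

Now for the energies. Energies are given in electronic energy at B3LYP-D3(BJ)/def2-SVP in the gas phase, unless something else is named, and a barrier is counted from the separated molecules.

What does it cost to bend each partner into shape? In the calculation, the electronic distortion energy of partner B at B3LYP-D3(BJ)/def2-SVP in the gas phase, 17.6 kcal/mol, is smaller than that of partner A, 19.4 kcal/mol.

How high is the barrier, then? Here, the 19.4 kcal/mol of electronic energy to distort partner A, the 17.6 kcal/mol of electronic energy to distort partner B and the electronic interaction energy of -20.5 kcal/mol between them add up to the barrier of 16.5 kcal/mol in electronic energy above the separated molecules at B3LYP-D3(BJ)/def2-SVP in the gas phase.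

Where does the step end? The calculation closes it with a 3.3 kcal/mol reaction energy in electronic energy between the separate, relaxed molecules of the two sides at B3LYP-D3(BJ)/def2-SVP in the gas phase.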